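I start from the step as drawn, `CC1(C)[CH:1]=[CH:8][CH:3]=[CH:4]1.C[C:9](c1ccccc1)=[S:6]>>CC1(C)[C@@H:1]2[CH:8]=[CH:3][C@H:4]1[S:6][C@@:9]2(C)c1ccccc1`, and the bonds to make are C1-C9 and C4-S6. Nothing has to break outright. C9-S6 drops to a single bond. C1-C8 drops to a single bond, C3-C4 drops to a single bond too, and C8-C3 rises to a double bond.

As drawn, from left to right, this step is a hetero-Diels-Alder reaction of a diene with a thiocarbonyl compound.

Partner A is `CC1(C)[CH:1]=[CH:8][CH:3]=[CH:4]1`, which bears C1, C3, C4 and C8, and partner B is `C[C:9](=[S:6])c1ccccc1`, which bears S6 and C9. Now I check what sits on the reacting atoms. The ring of partner A has five atoms. C1 and C4 both stand next to the ring carbon that carries the two methyl groups. C9 carries a methyl group and the phenyl group. S6 is bonded to C9 alone. Closing both new bonds links C1 and C4 through C9 and S6, so a new ring appears, made of C1, C8, C3, C4, S6 and C9. That ring has six atoms.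

I have four questions. Do these changes run in one go, or is there an intermediate between? How far has each bond come at the saddle point? Which partner gives electrons? What does the bending cost?

I take the path itself. Along the path the bonds change in one stage. I move to the transition state. It is endo, with phenyl as the reference group, and the reacting atoms form a ring of six atoms. The optimised structure has 2.30 Å for C1-C9 and 2.43 Å for C4-S6 at the transition state. The path ends with C1-C9 at 1.58 Å at the product end of the path and C4-S6 at 1.89 Å.

Lengths alone leave me short, so I need a measure of bonding. The charges are IAO charges and the bond orders are of Wiberg's kind, in the IAO basis, at B3LYP-D3(BJ)/def2-SVP. How far has each new bond come? The bond order of C4-S6 at the transition state, 0.41, is larger than that of C1-C9, 0.35. C1-C9 has made 37% of its change in bond order at the transition state, and C4-S6 has made 43% of its change in bond order. Now the old bonds. The carbon chain of partner A shows C1-C8 with a bond order of 1.43, C8-C3 with a bond order of 1.41 and C3-C4 with a bond order of 1.42. The link between sulfur and carbon in partner B shows C9-S6 with a bond order of 1.38. Where does this point lie between the two ends? The transition state is central, with a synchronicity of 0.92 at the transition state.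

Next I need energies. The level is ωB97M-V/def2-TZVP//B3LYP-D3(BJ)/def2-SVP in the gas phase, the energies are given in free energy (harmonic, 1 M) and a barrier is counted from the separated molecules, unless something else is named. I settle the electron flow with the frontier orbitals. The gap from the HOMO of partner A to the LUMO of partner B at B3LYP-D3(BJ)/def2-SVP, 3.4 eV, is smaller than the gap from the HOMO of partner B to the LUMO of partner A at B3LYP-D3(BJ)/def2-SVP, 5.2 eV. Then I look at the charge itself: partner A has given up 0.17 e of charge at the transition state, and partner B has taken up 0.17 e of charge at the transition state.

Now the cost of bending each partner into shape. The electronic distortion energy of partner A at B3LYP-D3(BJ)/def2-SVP in the gas phase, 20.4 kcal/mol, is larger than that of partner B, 9.1 kcal/mol. I set the attraction against it: the 20.4 kcal/mol of electronic energy to distort partner A, the 9.1 kcal/mol of electronic energy to distort partner B and the electronic interaction energy of -20.9 kcal/mol between them add up to the barrier of 8.6 kcal/mol in electronic energy above the separated molecules at B3LYP-D3(BJ)/def2-SVP in the gas phase.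

How high is the step for the separated partners? The calculation gives a 27.6 kcal/mol barrier above the separated molecules, in free energy (harmonic, 1 M) at ωB97M-V/def2-TZVP//B3LYP-D3(BJ)/def2-SVP in the gas phase. Where does it end? I finish with a reaction energy of -6.4 kcal/mol between the separate, relaxed molecules of the two sides, in free energy (harmonic, 1 M) at ωB97M-V/def2-TZVP//B3LYP-D3(BJ)/def2-SVP in the gas phase.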